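How high is the barrier when the acetyl group moves from one nitrogen of this amidine to the other, and which number should I quote as the barrier?

Start with the drawing: `CC/[N:4]=[C:1](\COC)[N:2](C)[C:3](C)=O>>CC[N:4](/[C:1](COC)=[N:2]/C)[C:3](C)=O`. C3 is the acetyl carbon. In the reactant it sits on N2, which also carries a methyl group. N2 is joined to C1, and C1 bears the methoxymethyl group. N4 is double-bonded to C1 and carries an ethyl group. In the product, C3 sits on N4 beside that ethyl group, and N2 with its methyl group is double-bonded to C1.

As drawn, from left to right, this step is a 1,3-shift of an acyl group between the two nitrogens of an amidine.

So the C3-N4 bond forms and the C3-N2 bond breaks, while C1-N4 drops to a single bond and N2-C1 rises to a double bond.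

From the structures alone, one would expect the acetyl carbon to bridge N2 and N4 at the saddle point. The forecaster reasoned that N4 would attack the carbonyl carbon while the bond to N2 was still largely intact. It reasoned that this tight arrangement would cost energy. The forecaster judged that the amidine would be a good nucleophile and that the acetamide nitrogen would be a tolerable leaving group. From that balance the forecaster guessed a figure for the barrier.

The two sides were expected to be near-twins, with the acetyl group merely swapping between a methyl-bearing and an ethyl-bearing nitrogen. The forecaster expected that a place beside the ethyl group would cost some energy, so the product should lie slightly above the reactant.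

Now to your second question, the convention. Barriers are counted from the reactant at its lowest located minimum; unless something else is named they are given in electronic energy, in the gas phase, at ωB97M-V/def2-TZVP//B3LYP-D3(BJ)/def2-SVP.

The calculation gives this step a barrier of 31.9 kcal/mol in electronic energy above the reactant at its lowest located minimum at ωB97M-V/def2-TZVP//B3LYP-D3(BJ)/def2-SVP in the gas phase. Concerning that height, the blind forecast of 32.0 kcal/mol for the barrier in electronic energy above the reactant at its lowest located minimum at ωB97M-V/def2-TZVP//B3LYP-D3(BJ)/def2-SVP in the gas phase lies 0.1 kcal/mol over the calculated value and counts as a hit.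

Next, take the same saddle point through other levels. Keeping the structures of the saddle point and of the minima on both sides as B3LYP-D3(BJ)/def2-SVP gave them, the barrier in electronic energy above the reactant at its lowest located minimum in the gas phase is 30.8 kcal/mol at B3LYP-D3(BJ)/def2-SVP, 31.5 kcal/mol at B3LYP-D3(BJ)/6-31G(d), 30.3 kcal/mol at ωB97X-D/def2-SVP, 30.8 kcal/mol at ωB97X-D/def2-TZVP and 31.9 kcal/mol at ωB97M-V/def2-TZVP.

Each of these can be set against the level that supplied the geometries. Changing the basis set alone, going from B3LYP-D3(BJ)/def2-SVP to B3LYP-D3(BJ)/6-31G(d)//B3LYP-D3(BJ)/def2-SVP, in electronic energy in the gas phase, moves the barrier, counted from the reactant at its lowest located minimum, by 0.7 kcal/mol, which counts as about the same. Changing the functional next, going from B3LYP-D3(BJ)/def2-SVP to ωB97X-D/def2-SVP//B3LYP-D3(BJ)/def2-SVP, in electronic energy in the gas phase, moves the barrier, counted from the reactant at its lowest located minimum, by 0.5 kcal/mol, which counts as about the same. Changing functional and basis set together, going from B3LYP-D3(BJ)/def2-SVP to ωB97X-D/def2-TZVP//B3LYP-D3(BJ)/def2-SVP, in electronic energy in the gas phase, moves the barrier, counted from the reactant at its lowest located minimum, by 0.1 kcal/mol, which counts as about the same.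

Where does the step lead? The geometry's own level has a reaction energy in electronic energy between the minima at the two ends of the path at B3LYP-D3(BJ)/def2-SVP in the gas phase that comes to 1.2 kcal/mol. The path closes with a reaction energy in electronic energy between the minima at the two ends of the path at ωB97M-V/def2-TZVP//B3LYP-D3(BJ)/def2-SVP in the gas phase that comes to 0.7 kcal/mol. The separated molecules show a reaction energy in electronic energy between the separate, relaxed molecules of the two sides at ωB97M-V/def2-TZVP//B3LYP-D3(BJ)/def2-SVP in the gas phase that comes to -1.2 kcal/mol. The blind forecast of 1.0 kcal/mol for the reaction energy in electronic energy between the separate, relaxed molecules of the two sides at ωB97M-V/def2-TZVP//B3LYP-D3(BJ)/def2-SVP in the gas phase lies 2.2 kcal/mol over the calculated value.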